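What happens in `[CH2:3]=[CH2:7].C[CH2:4][CH2:5]N>>[CH3:7][CH3:3].C/[CH:4]=[CH:5]/N`, and how high is the barrier of this step?

The bonds to be made are C7-H5 and C3-H4, and the bonds to be broken are C5-H5 and C4-H4, all in this one step. By its class are meant the steps of two public data sets, computed anew, that share its pattern of bonds formed, broken and changed in order between the same elements.

Take the two molecules in turn. The one on the left is ethene: C3 and C7 are joined by a double bond, and each of these carbons carries two hydrogens and nothing else. The other molecule is propylamine, an open chain of three carbons with an amino group at one end. In it, C5 bears the amino group, H5 and a second hydrogen. Its neighbour C4 bears the methyl group, H4 and a second hydrogen. The two hydrogens that leave the amine therefore stand on adjacent carbons of the chain. The hydrogens of the methyl group and those on nitrogen take no part, and neither molecule carries a formal charge.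

Ethene receives H5 at C7 and H4 at C3, one hydrogen at each end of its double bond. Both hydrogens pass from one molecule to the other in the same step. At the saddle point the reacting atoms form a ring of six atoms, which runs C7, H5, C5, C4, H4, C3 and back to C7.

In the products, C7-C3 drops to a single bond, and ethane stands with three hydrogens on each carbon. C5-C4 rises to a double bond, and the other product is an enamine: C5 now bears the amino group and one hydrogen, C4 the methyl group and one hydrogen, and the structure is drawn with the methyl and amino groups on opposite sides of the new double bond.

Barriers from the separated molecules, in electronic energy, in the gas phase, on geometries optimised at B3LYP-D3(BJ)/def2-SVP. At M06-2X/def2-TZVP this step's barrier is 47.5 kcal/mol, at ωB97M-V/def2-TZVP 48.5 kcal/mol: a move by +1.0 kcal/mol. Among the 71 steps of its class computed alike the median move is +0.4 kcal/mol; between -0.2 kcal/mol and +1.1 kcal/mol lie eight of ten: this step lies inside that span. Between M06-2X/def2-TZVP and ωB97M-V/def2-TZVP the class's median move is small, +0.4 kcal/mol: on a next step of this class computed alike it is the allowance that counts: 0.7 kcal/mol around the barrier at M06-2X/def2-TZVP with the median added, as in eight of ten or more of these steps. On this step itself 47.5 kcal/mol with the median added gives 47.9 kcal/mol, 0.6 kcal/mol from the 48.5 kcal/mol at ωB97M-V/def2-TZVP: within that allowance; taken as it is, the barrier at M06-2X/def2-TZVP misses that at ωB97M-V/def2-TZVP by 1.0 kcal/mol; this step is itself among the 71 steps counted.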